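`CC(C)[C@@H:3]([CH:6]=[CH2:1])[N+:5](C)(C)[O-:4]>>CC(C)/[CH:3]=[CH:6]\[CH2:1][O:4][N:5](C)C`

`CCC[C@H:3]([CH:6]=[CH2:1])[N+:5](C)(C)[O-:4]>>CCC/[CH:3]=[CH:6]\[CH2:1][O:4][N:5](C)C`

As drawn, from left to right, either reaction is a [2,3]-Meisenheimer rearrangement of an allylic amine oxide.

What stays the same in both reactions is the reacting core. Each reactant is an open-chain amine oxide: N5 carries a formal positive charge, two methyl groups and O4, which bears a formal negative charge. N5 is also bonded to C3, and C3 carries a hydrogen and a vinyl group made up of C6 and the terminal methylene C1. In the isopropyl member and the propyl member alike, C1-O4 forms and C3-N5 breaks in the same step, while C1-C6 drops to a single bond and C6-C3 rises to a double bond.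

The one group that is changed sits on C3, an atom of the breaking bond. The isopropyl member has an isopropyl group there, joined through its central carbon; the propyl member has a straight propyl group, joined through its end carbon. Each group holds three carbons, and neither contains a reacting atom. In each product, N5 is neutral, keeps its two methyl groups and is bonded to O4. O4 is bonded to the methylene C1, and the C6-C3 double bond is drawn cis.

Both members' barriers are counted from the reactant at its lowest located minimum; all barriers here come from one level, B3LYP-D3(BJ)/def2-SVP, in the gas phase; at 1.0 kcal/mol or less a gap counts as too close to call; both kinds of energy rest on the geometries computed at B3LYP-D3(BJ)/def2-SVP, and the harmonic frequencies are computed there too; for the free energies every molecule counts as an ideal gas at 1 atm and 298.15 K.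

The barriers in electronic energy are 15.0 kcal/mol for the isopropyl member and 13.6 kcal/mol for the propyl member; the propyl member's is the lower by 1.4 kcal/mol.

In free energy one finds a barrier of 13.7 kcal/mol for the isopropyl member and of 12.8 kcal/mol for the propyl member; the gap, 0.9 kcal/mol, is too close to call.

The change from electronic energy to free energy moves the isopropyl member's barrier by -1.3 kcal/mol and the propyl member's by -0.8 kcal/mol; the gap, the propyl member's barrier less the isopropyl member's, goes from -1.4 kcal/mol to -0.9 kcal/mol: a move of 0.5 kcal/mol.

With 196 pairs of 103 reactions of this class counted, by size, the median move is 1.2 kcal/mol for a barrier and 0.6 kcal/mol for a gap, and eight gaps of ten move by 1.0 kcal/mol or less; of the 110 pairs with a called gap in electronic energy the order is the same in free energy for 94, the other way round for none and too close to call for 16; this pair is one of those counted.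

As for a further pair of this class, the gap in free energy is usually found within 1.0 kcal/mol of the gap in electronic energy; the barriers themselves move at least twice as far: 1.2 kcal/mol in the median against 0.6 kcal/mol; how true the harmonic treatment is lies outside these numbers.

Here the gap moves by 0.5 kcal/mol, which is within the allowance of 1.0 kcal/mol; the order of the two is called in electronic energy and too close to call in free energy.

How often such an estimate holds was counted on some computed cases of the class; for further cases it may hold less often.

Outside that comparison, on the same geometries, the more reliable ωB97M-V/def2-TZVP gives electronic barriers of 25.3 kcal/mol for the isopropyl member and 24.8 kcal/mol for the propyl member.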